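What barrier, what bond lengths and what kind of transition state belong to the step `COC(=O)C[S:3][O:8][CH2:6][C:1]#[C:7]C>>COC(=O)C[S@:3]([C:7](C)=[C:1]=[CH2:6])=[O:8]`?

The forecaster could see the structures, the bonds that change, the level and the medium, and it could see no number of the calculation. As drawn, from left to right, this step is a [2,3]-sigmatropic rearrangement of a propargylic sulfenate to an allenyl sulfoxide. In `C[C:7]#[C:1][CH2:6][O:8][S:3]CC(=O)OC`, S3 is bonded to O8, O8 to the methylene carbon C6, and C6 to the alkyne carbon C1. C1 is joined by a triple bond to C7, which carries the methyl group. On its other side S3 carries the methylene group of the methyl ester. C7-S3 forms and C6-O8 breaks. In `[CH2:6]=[C:1]=[C:7](C)[S@:3](=[O:8])CC(=O)OC` the atoms C6, C1 and C7 make up the allene, C7 is bonded to sulfur, and O8 is the sulfoxide oxygen. At the transition state the reacting atoms S3, O8, C6, C1 and C7 form a ring of five atoms.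

The forecaster pictured a lone pair of S3 attacking C7 in a closed loop of electrons. It expected no charge separation to build up in that loop. The forecaster thought that the methyl group on C7 would disfavour the attack. It argued that the ester-bearing methylene would blunt the nucleophilicity of S3. It expected these two effects to add to the barrier that a bare system would have. The forecaster reasoned that a weak sulfur-oxygen single bond would be traded for a strong sulfur-oxygen double bond. It concluded that the net reaction would run clearly downhill. From that driving force it expected an early transition state, with C6-O8 only modestly stretched and C7-S3 still long.

The energy comes first. The level is ωB97M-V/def2-TZVP//B3LYP-D3(BJ)/def2-SVP in the gas phase and the energies are given in free energy (harmonic, 1 M), unless something else is named; a barrier is counted from the minimum at the reactant end of the path. For this step the calculation gives a barrier of 22.2 kcal/mol in free energy (harmonic, 1 M) above the minimum at the reactant end of the path at ωB97M-V/def2-TZVP//B3LYP-D3(BJ)/def2-SVP in the gas phase. The blind forecast of 17.0 kcal/mol for the barrier in free energy (harmonic, 1 M) above the minimum at the reactant end of the path at ωB97M-V/def2-TZVP//B3LYP-D3(BJ)/def2-SVP in the gas phase came out 5.2 kcal/mol too low. Between the two ends stands a -1.6 kcal/mol reaction energy in free energy (harmonic, 1 M) between the minima at the two ends of the path at ωB97M-V/def2-TZVP//B3LYP-D3(BJ)/def2-SVP in the gas phase. At this level these minima lie closer in free energy than the forecaster expected. The path has a single stage.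

Next come the two bonds of the drawing. For the bond that forms, the optimised structures have C7-S3 at 1.85 Å at the product end of the path and C7-S3 at 2.32 Å at the transition state. The forecast of 2.45 Å for C7-S3 came out 0.13 Å too long, which counts as a hit. For the bond that breaks, the computed path has C6-O8 at 1.43 Å at the reactant end of the path and C6-O8 at 2.04 Å at the transition state. The forecast of 1.95 Å for C6-O8 came out 0.09 Å too short, which counts as a hit.

The last question is where the transition state stands on the path. Charges are IAO charges and bond orders are Wiberg bond orders in the IAO basis, at B3LYP-D3(BJ)/def2-SVP. The two drawn bonds show a C7-S3 bond order of 0.39 at the transition state and a C6-O8 bond order of 0.36. Along the ring the computed structure also has a C1-C6 bond order of 1.51, an O8-S3 bond order of 1.19 and a C7-C1 bond order of 2.27. At the sulfur end of the ring, the calculation pairs S3 with a charge of 0.35 e at the reactant end of the path with S3 with a charge of 0.72 e at the transition state. Its neighbour appears as O8 with a charge of -0.50 e at the reactant end of the path and O8 with a charge of -0.68 e at the transition state. The forecast that no charge separation would build up in the loop does not hold for S3 and O8. C7-S3 has covered 48% of the way to its product bond order, and C6-O8 has covered 62% of the way to its product bond order. On average the two forming and breaking bonds stand at 55% of their change in bond order. The blind forecast that the transition state would be early does not hold: this is a central transition state.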